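Which bonds have to be made and which broken, by atom label, in `C[C:9](C)=[S+:4][O-:6].c1coc([C:8]#[CH:2])n1>>C[C:9]1(C)[S:4][O:6][C:8](c2ncco2)=[CH:2]1`? The step drawn here, read from left to right, is a 1,3-dipolar cycloaddition of a sulfine (a thiocarbonyl oxide) to an alkyne.

The new bonds are C9-C2 and O6-C8, each joining an atom of one molecule to an atom of the other. No pair of atoms bonded on the left comes apart on the right. C9-S4, a double bond in the sulfine, drops to a single bond. C2-C8, a triple bond in the alkyne, stands as a double bond in the product.

What do the two molecules on the left carry? The sulfine is a chain of three atoms, C9, S4 and O6, with a formal positive charge on S4 and a formal negative charge on O6. Two methyl groups sit on C9. The alkyne has a hydrogen on its terminal carbon, C2. C8 is bonded to an oxazole ring, at the ring carbon that lies between the ring's oxygen and nitrogen.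

What stands on the right? One neutral molecule, with a new ring of five atoms that runs C9, S4, O6, C8, C2 and back to C9. S4 and O6 bear no formal charge. C9 has four neighbours: two methyl carbons, S4 and C2. C8 has three: O6, C2 and the oxazole carbon.

Each reaction energy is taken between the separate, relaxed molecules of the two sides; one set of geometries, optimised at B3LYP-D3(BJ)/def2-SVP, serves both levels; all energies are electronic energies in the gas phase. From B3LYP-D3(BJ)/def2-SVP to B3LYP-D3(BJ)/def2-TZVP this step's reaction energy goes from -60.9 kcal/mol to -42.9 kcal/mol; the shift is +18.0 kcal/mol. In this class, with 679 steps counted, the shift has its median at +19.0 kcal/mol; +17.7 kcal/mol to +20.7 kcal/mol holds eight of ten; this step, one of those counted, lies inside that span. Given a further step of the class, the estimate of the reaction energy at B3LYP-D3(BJ)/def2-TZVP is the value at B3LYP-D3(BJ)/def2-SVP plus 19.0 kcal/mol, usually to within 1.7 kcal/mol, that span's farthest reach from its median; that margin is on the change of level alone. For this step the rule yields -60.9 kcal/mol plus 19.0 kcal/mol, that is -41.9 kcal/mol, against -42.9 kcal/mol at B3LYP-D3(BJ)/def2-TZVP, 1.0 kcal/mol away, inside the margin.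

How often such an estimate holds was counted on some computed cases of the class; for further cases it may hold less often.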